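In the reaction `C[CH:8]=[C:2]=O.CC(C)(C)[CH:6]=[C:3]=O>>CC(C)(C)[C@H:6]1[C:2](=O)[C@H:8](C)[C:3]1=O`, a methyl group sits on C8 and a tert-butyl group on C6. The step drawn here, read from left to right, is a [2+2] cycloaddition of two ketenes to a cyclobutane-1,3-dione. In `C[CH:8]=[C:2]=O`, C8 carries one hydrogen beside the methyl group and is doubly bonded to C2, the ketene carbon that bears the oxygen. In `CC(C)(C)[CH:6]=[C:3]=O`, C6 carries one hydrogen beside the tert-butyl group and is doubly bonded to C3, the ketene carbon that bears the oxygen. Two bonds form between the molecules. C8-C3 joins the methyl-bearing carbon of one ketene to the oxygen-bearing carbon of the other. C2-C6 joins the oxygen-bearing carbon of the first ketene to the tert-butyl-bearing carbon of the second. C8-C2 drops to a single bond, and C6-C3 drops to a single bond. In `CC(C)(C)[C@H:6]1[C:2](=O)[C@H:8](C)[C:3]1=O`, C2 and C3 are the carbonyl carbons of a four-membered ring. C6 and C8 each bear a hydrogen, their alkyl group and bonds to both C2 and C3, with a defined configuration drawn at each. The level is B3LYP-D3(BJ)/def2-SVP throughout, and the kind of energy is electronic; a solvent model enters by single points alone, on the geometries optimised in the gas phase; a barrier is counted from the separated molecules. This step's barrier is 14.6 kcal/mol in the gas phase and 11.8 kcal/mol in a conductor-like polarizable continuum model of toluene: a change of -2.8 kcal/mol. Among the steps counted for the class, 51 in all, the same change of medium shifts the barrier by -2.5 kcal/mol in the median, and by -3.5 kcal/mol to -1.7 kcal/mol in eight of ten; this step, itself not counted, lies within that span. With a further step of the class in view, the estimate of the barrier in the conductor-like model of toluene is the value in the gas phase less 2.5 kcal/mol, plus or minus 1.0 kcal/mol, the span's greatest distance from the median; what the margin covers is the shift's spread among the counted steps, not a model's error. For the step at hand, 14.6 kcal/mol less 2.5 kcal/mol gives 12.1 kcal/mol, beside 11.8 kcal/mol computed in the conductor-like model of toluene, so that 0.3 kcal/mol lies between the two, inside the margin; the barrier in the gas phase, left as it is, lies 2.8 kcal/mol from the value computed in the conductor-like model of toluene.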